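Two bonds have to be made in `[CH:1]#[N+:6][CH2-:5].C/[N:2]=[CH:3]/CC(F)(F)F>>C[N:2]1[CH2:5][N:6]=[CH:1][C@@H:3]1CC(F)(F)F`: C1-C3 and C5-N2. A sceptic then checks what else the drawing demands. C3-N2 drops to a single bond, C1-N6 drops from a triple to a double bond, and none of the drawn bonds has to break outright. C3 carries the trifluoroethyl group, N2 carries a methyl group, and the drawn product holds a ring of five atoms: N2, C5, N6, C1 and C3. As drawn, from left to right, this step is a 1,3-dipolar cycloaddition of a nitrile ylide to an imine.

What has to be known before any barrier is worth quoting? Its level, for a start. The saddle point and the minima on both sides were optimised at B3LYP-D3(BJ)/def2-SVP, and every other level here is a single point on those geometries. The level is B3LYP-D3(BJ)/def2-SVP in the gas phase and the energies are given in electronic energy, unless something else is named; a barrier is counted from the separated molecules. Two things stay open. How far does the barrier of this one saddle point differ from level to level? And how far does the reaction energy differ?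

The shifts come ahead of the heights, one level at a time. Which way does the barrier shift at the first of the other levels, and by how much? In electronic energy in the gas phase, the change from B3LYP-D3(BJ)/def2-SVP to B3LYP/6-31G(d)//B3LYP-D3(BJ)/def2-SVP raises the barrier, counted from the separated molecules, by 5.8 kcal/mol. Then come two levels that share a functional and differ in basis set. Take one of them: in electronic energy in the gas phase, the change from B3LYP-D3(BJ)/def2-SVP to M06-2X/6-311+G(d,p)//B3LYP-D3(BJ)/def2-SVP moves the barrier, counted from the separated molecules, by 1.0 kcal/mol, which counts as about the same. Take the other: in electronic energy in the gas phase, the change from B3LYP-D3(BJ)/def2-SVP to M06-2X/def2-TZVP//B3LYP-D3(BJ)/def2-SVP raises the barrier, counted from the separated molecules, by 2.9 kcal/mol. Two levels remain, each with a functional of its own. Which way does the shift go there? Of these two, in electronic energy in the gas phase, the change from B3LYP-D3(BJ)/def2-SVP to ωB97X-D/def2-SVP//B3LYP-D3(BJ)/def2-SVP raises the barrier, counted from the separated molecules, by 2.2 kcal/mol. And for the remaining one, in electronic energy in the gas phase, the change from B3LYP-D3(BJ)/def2-SVP to ωB97M-V/def2-TZVP//B3LYP-D3(BJ)/def2-SVP raises the barrier, counted from the separated molecules, by 2.8 kcal/mol.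

A shift leaves the height itself still to be asked for. How high is the saddle point at each level, taken in the same order? The calculation starts from a barrier of 3.5 kcal/mol in electronic energy above the separated molecules at B3LYP-D3(BJ)/def2-SVP in the gas phase. Next comes a barrier of 9.3 kcal/mol in electronic energy above the separated molecules at B3LYP/6-31G(d)//B3LYP-D3(BJ)/def2-SVP in the gas phase. The pair sharing a functional yields a barrier of 4.5 kcal/mol in electronic energy above the separated molecules at M06-2X/6-311+G(d,p)//B3LYP-D3(BJ)/def2-SVP in the gas phase, then a barrier of 6.4 kcal/mol in electronic energy above the separated molecules at M06-2X/def2-TZVP//B3LYP-D3(BJ)/def2-SVP in the gas phase. The remaining two levels give a barrier of 5.7 kcal/mol in electronic energy above the separated molecules at ωB97X-D/def2-SVP//B3LYP-D3(BJ)/def2-SVP in the gas phase and a barrier of 6.3 kcal/mol in electronic energy above the separated molecules at ωB97M-V/def2-TZVP//B3LYP-D3(BJ)/def2-SVP in the gas phase.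

What remains is the product side. How much energy separates the two ends of the step at each level? The starting entry is a -61.6 kcal/mol reaction energy in electronic energy between the separate, relaxed molecules of the two sides at B3LYP-D3(BJ)/def2-SVP in the gas phase. The next level brings a -56.9 kcal/mol reaction energy in electronic energy between the separate, relaxed molecules of the two sides at B3LYP/6-31G(d)//B3LYP-D3(BJ)/def2-SVP in the gas phase. From the pair sharing a functional come a -65.9 kcal/mol reaction energy in electronic energy between the separate, relaxed molecules of the two sides at M06-2X/6-311+G(d,p)//B3LYP-D3(BJ)/def2-SVP in the gas phase and a -63.5 kcal/mol reaction energy in electronic energy between the separate, relaxed molecules of the two sides at M06-2X/def2-TZVP//B3LYP-D3(BJ)/def2-SVP in the gas phase. The final two levels close the account with a -70.3 kcal/mol reaction energy in electronic energy between the separate, relaxed molecules of the two sides at ωB97X-D/def2-SVP//B3LYP-D3(BJ)/def2-SVP in the gas phase and a -66.0 kcal/mol reaction energy in electronic energy between the separate, relaxed molecules of the two sides at ωB97M-V/def2-TZVP//B3LYP-D3(BJ)/def2-SVP in the gas phase.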